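`COc1ccc([C:4](=[O:7])[SiH3:6])cc1`

Si6-O7 has to be made and Si6-C4 has to be broken in `COc1ccc([C:4](=[O:7])[SiH3:6])cc1>>COc1ccc([C:4][O:7][SiH3:6])cc1`. As drawn, from left to right, this step is a 1,2-shift of silicon from carbon to oxygen in an acylsilane. The reactant is one molecule, and nothing else enters the step: both sides hold the same atoms. At its centre stands the carbonyl carbon C4, which has three neighbours: O7 through a double bond, Si6 through a single bond, and a carbon of a benzene ring. Counting the double bond as two, C4 has four bonds. O7 has C4 as its one neighbour. Si6 has four neighbours, namely C4 and three hydrogens, and it carries no carbon group of any kind beyond C4. The benzene ring is six-membered and carries a methoxy group on the carbon opposite the one joined to C4, the para position. This ring and its methoxy group are drawn alike on both sides, and none of their bonds stands among those that change. The three hydrogens on Si6 stay where they are, and no ring forms or opens. C4-O7 drops to a single bond. The product has Si6-O7 as its new bond: O7 now bears C4 and Si6, each through a single bond, and Si6 bears O7 and its three hydrogens. C4 is left with two bonds, one to the benzene ring and one to O7, and as drawn it is a carbene carbon. Electronic energies in the gas phase, barriers from the reactant at its lowest located minimum; both levels on geometries from B3LYP-D3(BJ)/def2-SVP. Between M06-2X/def2-TZVP and ωB97M-V/def2-TZVP this step's barrier moves by -0.1 kcal/mol: from 27.3 kcal/mol to 27.2 kcal/mol. The 43 steps of its class computed alike show -0.2 kcal/mol in the median for that change, eight of ten between -0.5 kcal/mol and 0.0 kcal/mol: this step lies inside that span. Between M06-2X/def2-TZVP and ωB97M-V/def2-TZVP the class's median move is small, -0.2 kcal/mol: on a next step of this class computed alike it is the allowance that counts: 0.3 kcal/mol around the barrier at M06-2X/def2-TZVP with the median added, as in eight of ten or more of these steps. For this step too the sum came within the allowance: 27.1 kcal/mol, 0.1 kcal/mol from its barrier at ωB97M-V/def2-TZVP; taken as it is, the barrier at M06-2X/def2-TZVP misses that at ωB97M-V/def2-TZVP by 0.1 kcal/mol; this step is one of the 43 steps counted.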